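`CCC/[C:1](C)=[S+:5]/[O-:9].c1csc([C:3]#[CH:4])c1`

The partner `CCC/[C:1](C)=[S+:5]/[O-:9]` carries a methyl and a propyl group on C1, which is double-bonded to S5, and S5 bears O9. The alkyne has hydrogen on its terminal carbon C4 and the varied group on C3: a 2-thienyl ring in `[CH:4]#[C:3]c1cccs1`, an isopropyl group in `[CH:4]#[C:3]C(C)C`. C1-C3 and O9-C4 form, C1-S5 drops to a single bond, and the triple bond C3-C4 becomes a double bond, so a ring of five atoms closes through C1, S5, O9, C4 and C3. The group that varies thus sits on an atom that gains a bond.

The forecaster reasoned that a thienyl ring conjugated with the triple bond would narrow the frontier-orbital gap. It reasoned that the ring would also delocalize charge developing at C3 or C4. The isopropyl group was thought to offer no conjugation and no such help with charge. The forecaster expected the branching of that group to add mild pressure near the forming C1-C3 bond. The forecaster expected the 2-thienyl member to have the lower barrier, and it guessed the size of the difference from these electronic effects.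

What follows is electronic energy at ωB97M-V/def2-TZVP on geometries from B3LYP-D3(BJ)/def2-SVP in the gas phase wherever nothing else is named, with each barrier counted from the separated molecules. The blind forecast that the 2-thienyl member would have the lower barrier holds: the barrier in electronic energy above the separated molecules at ωB97M-V/def2-TZVP//B3LYP-D3(BJ)/def2-SVP in the gas phase for the 2-thienyl member, 24.3 kcal/mol, is lower than that for the isopropyl member, 26.1 kcal/mol. For the size of the difference, the blind forecast of 3.0 kcal/mol for the gap by which the 2-thienyl member would lie below the other, both barriers taken in electronic energy above the separated molecules at ωB97M-V/def2-TZVP//B3LYP-D3(BJ)/def2-SVP in the gas phase, came out 1.2 kcal/mol too large, which counts as a hit. Between the two members, the barrier in electronic energy above the separated molecules at ωB97M-V/def2-TZVP//B3LYP-D3(BJ)/def2-SVP in the gas phase of the 2-thienyl member lies 1.8 kcal/mol below that of the isopropyl member.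

The transition states come next, bond by bond. Bond orders are Wiberg bond orders in the IAO basis, at B3LYP-D3(BJ)/def2-SVP. The bond to ask about at C3 is C1-C3. The share of its change in bond order that C1-C3 has made at the transition state of the 2-thienyl member, 24%, is smaller than that at the transition state of the isopropyl member, 32%. At the terminal alkyne carbon, the share of its change in bond order that O9-C4 has made at the transition state of the isopropyl member, 32%, is smaller than that at the transition state of the 2-thienyl member, 39%. C1-C3 and O9-C4 are about equally far along at the transition state of the isopropyl member. As for evenness between the two new bonds, the synchronicity at the transition state of the 2-thienyl member, 0.75, is smaller than that at the transition state of the isopropyl member, 0.99. The mean share of their change in bond order that the two forming bonds have made at the transition state of the isopropyl member, 32%, and that at the transition state of the 2-thienyl member, 31%, are about the same, and the transition state is early in both members. At the end of the step, the reaction energy in electronic energy between the separate, relaxed molecules of the two sides at ωB97M-V/def2-TZVP//B3LYP-D3(BJ)/def2-SVP in the gas phase for the 2-thienyl member, -47.8 kcal/mol, is lower than that for the isopropyl member, -45.3 kcal/mol. A second pair of barriers completes the comparison: the barrier in electronic energy above the separated molecules at B3LYP-D3(BJ)/def2-SVP in the gas phase for the 2-thienyl member, 12.3 kcal/mol, is lower than that for the isopropyl member, 15.9 kcal/mol.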